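`C/[N:5]=[N+:4](\C)[N-:9]C(=O)C(F)(F)F.C/[CH:1]=[CH:2]/CC#N>>C[N:5]1[N:4](C)[N:9](C(=O)C(F)(F)F)[C@H:1](C)[C@H:2]1CC#N`

`C/[N:5]=[N+:4](\C)[N-:9]C(=O)C(F)(F)F.CO/[CH:2]=[CH:1]/C>>CO[C@@H:2]1[N:5](C)[N:4](C)[N:9](C(=O)C(F)(F)F)[C@H:1]1C`

The pair shown is made of two reactions of a single class: each time, from left to right as drawn, a 1,3-dipolar cycloaddition of an azimine to an alkene.

The azimine on the left-hand side is the same molecule in the cyanomethyl member and in the methoxy member: a chain of three nitrogen atoms, N5, N4 and N9, with a methyl group on N5, a methyl group on N4 and a trifluoroacetyl group on N9. N4 carries a formal positive charge, N9 carries a formal negative charge, and N5-N4 is drawn as a double bond. Its partner on that side is an alkene with the double bond C2-C1 and, in both members, a methyl group on C1. The right-hand side of each member is a single uncharged molecule built on a ring of five atoms: N5, N4, N9, C1 and C2. This ring holds two new bonds, N5-C2 and N9-C1. The two double bonds of the left-hand side are gone: N5-N4 drops to a single bond, and C2-C1 drops to a single bond. The one group that is changed stands on C2, an atom whose bonds change. In the cyanomethyl member, a methylene carbon is attached to C2 and bears the cyano group. In the methoxy member, the oxygen atom of the methoxy group is attached to C2. On the right-hand side, the group keeps its place on C2, now a ring atom next to N5 and C1.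

For both members the reaction energy is taken between the separate, relaxed molecules of the two sides, right-hand side less left-hand side; the same structures, those optimised in the gas phase, are used in both media; what is compared throughout is the electronic reaction energy at B3LYP-D3(BJ)/def2-SVP; two reaction energies within 1.0 kcal/mol of each other are too close to call; otherwise the more negative one is named as the lower.

The reaction energies in the gas phase are -45.8 kcal/mol (the cyanomethyl member) and -45.6 kcal/mol (the methoxy member); neither is named as the lower, since 0.2 kcal/mol is too close to call.

For the reaction energy in a conductor-like polarizable continuum model of acetonitrile the calculation returns -39.8 kcal/mol for the cyanomethyl member and -37.9 kcal/mol for the methoxy member; the two differ by 1.9 kcal/mol, with the cyanomethyl member the lower.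

The methoxy member's reaction energy less the cyanomethyl member's equals the energy of an exchange on paper, in which the methoxy member's reaction runs forwards and the cyanomethyl member's backwards.

The step from the gas phase to the conductor-like model of acetonitrile changes the reaction energy of the cyanomethyl member by +6.0 kcal/mol and that of the methoxy member by +7.7 kcal/mol; the difference reads +0.2 kcal/mol in the gas phase and +1.9 kcal/mol in the conductor-like model of acetonitrile and so changes by 1.7 kcal/mol.

For 289 counted pairs from 214 reactions of the class, by size, reaction energies shift by 6.1 kcal/mol in the median and differences change by 1.0 kcal/mol; eight in ten differences change by no more than 1.7 kcal/mol; a lower member is named in the gas phase in 224 pairs; in the conductor-like model of acetonitrile that member stays lower in 193, gives way in 1, and the call is too close in 30; the pairs counted for the class include this pair.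

Given a further pair from this class, the difference in the conductor-like model of acetonitrile can be put equal to the one in the gas phase, a rule that is off by 1.7 kcal/mol or less eight times out of ten; in 193 of the 224 ranked pairs the lower member stays the same; single reaction energies are shifted at least twice as much, 6.1 kcal/mol against 1.0 kcal/mol in the median; the counts compare one setting with the other and give no verdict on the continuum model.

This pair: a change of 1.7 kcal/mol in the difference, within the 1.7 kcal/mol that covers eight pairs in ten; the call is too close in the gas phase; in the conductor-like model of acetonitrile the lower reaction energy belongs to the cyanomethyl member.

How often such an estimate holds was counted on some computed cases of the class; for further cases it may hold less often.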